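The reactant `N#C[C@H:3]1[C:4](=O)[CH:5]=[C:6]1F` is a ring of four carbon atoms that holds a ketone and one carbon-carbon double bond. Each ring atom carries something different. C3 bears the cyano group and a hydrogen, and it is a stereocentre as drawn. C4 is the carbonyl carbon. C5 bears a hydrogen and is joined by the drawn double bond to C6. C6 bears the fluorine and is bonded to C3.

Two reactions start from this one structure: `N#C[C@H:3]1[C:4](=O)[CH:5]=[C:6]1F>>N#C/[CH:3]=[C:6](/F)[CH:5]=[C:4]=O` for the E-alkene path and `N#C[C@H:3]1[C:4](=O)[CH:5]=[C:6]1F>>N#C/[CH:3]=[C:6](\F)[CH:5]=[C:4]=O` for the Z-alkene path. The list of changing bonds reads alike for both. C4-C3 breaks. C4-C5 rises to a double bond, C6-C3 rises to a double bond, and C5-C6 drops to a single bond. The carbonyl oxygen stays on C4, the fluorine stays on C6, and the cyano group stays on C3. In the open chain, C4 is double-bonded to both C5 and the oxygen, which makes a ketene unit.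

The paths differ in the geometry of the alkene that they form. At the double bond between C3 and C6, the E-alkene `N#C/[CH:3]=[C:6](/F)[CH:5]=[C:4]=O` has the cyano group and the fluorine on opposite sides, and the Z-alkene `N#C/[CH:3]=[C:6](\F)[CH:5]=[C:4]=O` has them on one side. The cyano group shares a side with C5 in the E-alkene and stands opposite C5 in the Z-alkene.

From the structures one would expect the two paths to differ in the sense in which C3 turns as the ring opens. The forecaster reasoned that the cyano group would swing outward on the way to the Z-alkene and inward on the way to the E-alkene. The forecaster thought that the electronic pull toward the inward sense would be weak for a cyano group. The forecaster reasoned that an inward cyano group should approach the forming ketene and, mistakenly, that it should pass close to the hydrogen on C5, which in fact lies across the ring from C3 and points away. The forecaster expected that the outward sense would be unencumbered. The forecaster argued that the fluorine on C6 would not rotate because C6 would already be trigonal. An outward cyano group would land on the fluorine's side, and the forecaster expected mild repulsion between their lone pairs in the product. The forecaster reasoned that this repulsion would be only partly developed at the transition state. The forecaster judged that the Z-alkene path would have the lower barrier, and it guessed the size of the gap between the two.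

Barriers are counted from the reactant at its lowest located minimum; unless something else is named they are given in electronic energy, in the gas phase, at ωB97M-V/def2-TZVP//B3LYP-D3(BJ)/def2-SVP. On the two barriers: the blind forecast that the Z-alkene path would have the lower barrier holds: the barrier in electronic energy above the reactant at its lowest located minimum at ωB97M-V/def2-TZVP//B3LYP-D3(BJ)/def2-SVP in the gas phase on the E-alkene path, 20.3 kcal/mol, is higher than that on the Z-alkene path, 18.6 kcal/mol. The blind forecast of 1.5 kcal/mol for the gap by which the Z-alkene path would lie below the other, both barriers taken in electronic energy above the reactant at its lowest located minimum at ωB97M-V/def2-TZVP//B3LYP-D3(BJ)/def2-SVP in the gas phase, came out 0.2 kcal/mol too small, which counts as a hit.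

Between the two routes out of the ring, the Z-alkene path is favoured over the E-alkene path, of the paths computed. For the size of the separation, the barrier in electronic energy above the reactant at its lowest located minimum at ωB97M-V/def2-TZVP//B3LYP-D3(BJ)/def2-SVP in the gas phase of the E-alkene path lies 1.7 kcal/mol above that of the Z-alkene path.

The next question concerns the saddle points themselves. By bond order is meant the Wiberg bond order in the IAO basis, by charge the IAO charge, at B3LYP-D3(BJ)/def2-SVP. Along the reaction coordinate, the transition state is central in both paths. At the two carbons of the bond that breaks, the two paths are about the same in the charge on C4 and the charge on C3, all at the transition state.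

Beyond the saddle points lie the open-chain products, and on that side the reaction energy in electronic energy between the separate, relaxed molecules of the two sides at ωB97M-V/def2-TZVP//B3LYP-D3(BJ)/def2-SVP in the gas phase on the E-alkene path, -10.1 kcal/mol, is lower than that on the Z-alkene path, -8.3 kcal/mol. Last comes the pair of barriers from the geometry optimisations, where the barrier in electronic energy above the reactant at its lowest located minimum at B3LYP-D3(BJ)/def2-SVP in the gas phase on the Z-alkene path, 14.6 kcal/mol, is lower than that on the E-alkene path, 17.6 kcal/mol.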